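`Br/[CH:9]=[CH:1]\[O:2][CH2:5][CH:4]=[CH2:3]`

I start with the ring. Six atoms take part: C9, C1, O2, C5, C4, C3. At the saddle point these reacting atoms form a ring of six, and its shape is a boat.

The starting molecule is `Br/[CH:9]=[CH:1]\[O:2][CH2:5][CH:4]=[CH2:3]`. I read along the chain. C9 carries the bromine and is doubly bonded to C1. C1 is bonded to O2. O2 is bonded to C5, a methylene carbon. C5 is bonded to C4, and C4 is doubly bonded to C3, the open end of the chain.

Now the changes. C9-C3 forms. O2-C5 breaks. That is one new bond and one broken bond. The other four bonds of the ring shift with them. C1-O2 rises to a double bond. C5-C4 rises to a double bond. C9-C1 drops to a single bond. C4-C3 drops to a single bond.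

I write the result: `Br[C@@H:9]([CH2:3][CH:4]=[CH2:5])[CH:1]=[O:2]`. C9 now holds the bromine, the aldehyde carbon C1 and the allyl chain through C3. The bookkeeping is done.

What is open? How high is the saddle point above the starting ether? How much energy separates the two sides? And how does the barrier differ from one level to the next?

I need a convention before any energy: barriers are counted from the reactant at its lowest located minimum; unless something else is named they are given in electronic energy, in the gas phase, at B3LYP-D3(BJ)/def2-SVP.

For the climb I get a barrier of 29.6 kcal/mol in electronic energy above the reactant at its lowest located minimum at B3LYP-D3(BJ)/def2-SVP in the gas phase. Between the two sides lies a reaction energy of -19.5 kcal/mol in electronic energy between the separate, relaxed molecules of the two sides at B3LYP-D3(BJ)/def2-SVP in the gas phase.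

Every other level is a single point on these optimised structures. I take them by name, one at a time.

I begin with the nearest name, and it yields a barrier of 33.8 kcal/mol in electronic energy above the reactant at its lowest located minimum at B3LYP/def2-SVP//B3LYP-D3(BJ)/def2-SVP in the gas phase. Against the geometry's own level, in electronic energy in the gas phase, the change from B3LYP-D3(BJ)/def2-SVP to B3LYP/def2-SVP//B3LYP-D3(BJ)/def2-SVP raises the barrier, counted from the reactant at its lowest located minimum, by 4.2 kcal/mol.

Next I change the basis set, which brings a barrier of 32.1 kcal/mol in electronic energy above the reactant at its lowest located minimum at B3LYP/6-31G(d)//B3LYP-D3(BJ)/def2-SVP in the gas phase. Here, in electronic energy in the gas phase, the change from B3LYP-D3(BJ)/def2-SVP to B3LYP/6-31G(d)//B3LYP-D3(BJ)/def2-SVP raises the barrier, counted from the reactant at its lowest located minimum, by 2.5 kcal/mol.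

I keep that basis set and move on, and I find a barrier of 37.4 kcal/mol in electronic energy above the reactant at its lowest located minimum at M06-2X/6-31G(d)//B3LYP-D3(BJ)/def2-SVP in the gas phase. For this one, in electronic energy in the gas phase, the change from B3LYP-D3(BJ)/def2-SVP to M06-2X/6-31G(d)//B3LYP-D3(BJ)/def2-SVP raises the barrier, counted from the reactant at its lowest located minimum, by 7.8 kcal/mol.

Two levels are left. For one of them, in electronic energy in the gas phase, the change from B3LYP-D3(BJ)/def2-SVP to ωB97X-D/def2-SVP//B3LYP-D3(BJ)/def2-SVP raises the barrier, counted from the reactant at its lowest located minimum, by 8.1 kcal/mol. For the other, in electronic energy in the gas phase, the change from B3LYP-D3(BJ)/def2-SVP to ωB97X-D/def2-TZVP//B3LYP-D3(BJ)/def2-SVP raises the barrier, counted from the reactant at its lowest located minimum, by 6.8 kcal/mol.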